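How much of a climb separates the two sides of `C[N+:1]([BH3-:3])=[C:4](C1CC1)C1CC1>>C[N:1]([BH2:3])[CH:4](C1CC1)C1CC1`? As drawn, from left to right, this step is a hydride shift from boron to carbon in the Lewis adduct of a borane and an imine. The step starts from the Lewis adduct of the borane and the imine, and the B-N bond stays; the saddle point and the path are computed here for that adduct alone, in the gas phase.

Start with what the drawing shows. On the left, N1 carries a methyl group, a bond to B3 and a double bond to C4, with a formal plus charge on N1 and a formal minus charge on B3. C4 holds two cyclopropyl groups and no hydrogen. B3 holds three hydrogens, and one of them, H3, is the atom that moves. B3 and C4 are both bonded to N1, with no bond between them. On the right, the former H3 sits on C4, while B3 is still bonded to N1. H3-C4 forms, B3-H3 breaks, and C4-N1 drops to a single bond.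

That leaves plain questions for the saddle point. How close has H3 come to C4, and how much of its bond to B3 remains? The left-hand structure has B3-H3 measuring 1.22 Å at the reactant end of the path. The saddle point shows H3-C4 at 1.85 Å and B3-H3 at 1.27 Å at the transition state. The product side has H3-C4 measuring 1.10 Å at the product end of the path.

Lengths are one measure, and bond orders are another. The bond orders are of Wiberg's kind, in the IAO basis and the charges are IAO charges, at B3LYP-D3(BJ)/def2-SVP. How far has each bond come on that measure? H3-C4 stands at 14% of its change in bond order at the transition state, and B3-H3 stands at 23% of its change in bond order. And the two bonds to N1? The same structure has a C4-N1 bond order of 1.31 and a B3-N1 bond order of 0.71.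

What charge does H3 carry on its way over? Its charge runs from -0.04 e on H3 at the reactant end of the path to 0.02 e on H3 at the transition state.

Where does all this place the saddle point between the two ends? The transition state is early, and the path has a single stage.

Now for the climb itself. What follows is electronic energy with zero-point energy at ωB97M-V/def2-TZVP on geometries from B3LYP-D3(BJ)/def2-SVP in the gas phase, with each barrier counted from the minimum at the reactant end of the path, wherever nothing else is named. The climb comes out as a 20.6 kcal/mol barrier in electronic energy with zero-point energy above the minimum at the reactant end of the path at ωB97M-V/def2-TZVP//B3LYP-D3(BJ)/def2-SVP in the gas phase. The step ends with a reaction energy of -22.1 kcal/mol in electronic energy with zero-point energy between the minima at the two ends of the path at ωB97M-V/def2-TZVP//B3LYP-D3(BJ)/def2-SVP in the gas phase.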